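The first thought on seeing these structures went to the atoms that must change partners: `c1cc(-c2c[c:2]([O:3][CH2:4][CH:9]=[CH2:11])[cH:10][cH:6][cH:7]2)ccn1>>C1=C(c2ccncc2)[CH:7]=[CH:6][C@@H:10]([CH2:11][CH:9]=[CH2:4])[C:2]1=[O:3]`

The forecaster pictured O3, C4, C9, C11, C10 and C2 as a cyclic array of electrons moving in a pericyclic fashion.

What do the drawings themselves say? In the reactant, O3 joins the ring carbon C2 to an allyl chain that runs through C4 and C9 to C11, and the chain's double bond lies between C9 and C11. C10 is the ring carbon next to C2, and the pyridyl ring stands para to C10. In the product, C10-C11 forms and O3-C4 breaks. C2-O3 rises to a double bond, and so does C4-C9. C9-C11 drops to a single bond. In the old ring, C10-C2 and C10-C6 drop to single bonds, while C6-C7 rises to a double bond.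

The step drawn here, read from left to right, is a Claisen-type [3,3]-sigmatropic rearrangement of an allyl vinyl or allyl aryl ether, sulfide or amine.

How high should the climb be? The forecaster reasoned that the ring would give up its aromatic stabilisation, which should push the barrier above that of an all-aliphatic allyl vinyl ether. The forecaster judged that the pyridyl group would be mildly electron-withdrawing and would change the barrier by a small amount. A boat should cost more than a chair because it would place C2 and C9 in an eclipsing relationship.

What should the saddle point look like? The forecaster pictured a somewhat dissociative structure with the breaking carbon-oxygen bond stretched and the forming carbon-carbon bond still long. The forecaster reasoned that a boat would be slightly looser than a chair. The forecaster assumed that the bond orders would change roughly symmetrically, and it concluded that the position would be central.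

The calculation now takes over, and the setting, unless another is named: electronic energy, ωB97M-V/def2-TZVP//B3LYP-D3(BJ)/def2-SVP, the gas phase, with a barrier measured from the reactant at its lowest located minimum.

How high is the climb, then? In the calculation, with the saddle point and the minima on both sides kept as optimised at B3LYP-D3(BJ)/def2-SVP, the barrier in electronic energy above the reactant at its lowest located minimum in the gas phase comes to 38.5 kcal/mol at B3LYP-D3(BJ)/def2-SVP, 36.9 kcal/mol at B3LYP-D3(BJ)/6-31G(d), 36.2 kcal/mol at B3LYP-D3(BJ)/def2-TZVP, 47.1 kcal/mol at ωB97X-D/def2-SVP and 45.5 kcal/mol at ωB97M-V/def2-TZVP. The blind forecast of 37.0 kcal/mol for the barrier in electronic energy above the reactant at its lowest located minimum at ωB97M-V/def2-TZVP//B3LYP-D3(BJ)/def2-SVP in the gas phase came out 8.5 kcal/mol too low.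

Does a continuum medium move this climb? The barrier, counted from the reactant at its lowest located minimum, falls by 2.2 kcal/mol on the way from the gas phase into a conductor-like polarizable continuum model of acetonitrile, at B3LYP-D3(BJ)/def2-SVP, in electronic energy. For the second solvent, the barrier, counted from the reactant at its lowest located minimum, falls by 1.2 kcal/mol on the way from the gas phase into a conductor-like polarizable continuum model of toluene, at B3LYP-D3(BJ)/def2-SVP, in electronic energy.

And how do the two ends of the path compare? The computed step carries a 9.8 kcal/mol reaction energy at ωB97M-V/def2-TZVP//B3LYP-D3(BJ)/def2-SVP in the gas phase, in electronic energy, between the reactant and the product, each at its lowest located minimum.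

Now the geometry, beginning with the ether bond. The optimised structures have O3-C4 measuring 1.42 Å at the reactant end of the path and O3-C4 measuring 2.21 Å at the transition state. The forecast of 2.00 Å for O3-C4 came out 0.21 Å too short.

What of the carbon-carbon bond that closes? The optimised product has C10-C11 measuring 1.55 Å at the product end of the path, and the saddle point has C10-C11 measuring 2.26 Å at the transition state. The forecast of 2.30 Å for C10-C11 came out 0.04 Å too long, which counts as a hit.

In the calculation, the six atoms of the ring at the saddle point lie roughly as in the boat form of cyclohexane.

The look of this structure comes next, and one convention goes with it: charges are IAO charges and bond orders are Wiberg bond orders in the IAO basis, at B3LYP-D3(BJ)/def2-SVP. The saddle point has C10-C11 with a bond order of 0.35 at the transition state and O3-C4 with a bond order of 0.25. The neighbouring bonds of the chain and the oxygen stand at C2-O3 with a bond order of 1.47, C4-C9 with a bond order of 1.54 and C9-C11 with a bond order of 1.42. The ring bonds around C10 stand at C10-C2 with a bond order of 1.17, C10-C6 with a bond order of 1.27 and C6-C7 with a bond order of 1.58.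

What happens to the charges on the atoms of the breaking bond? The path connects O3 with a charge of -0.33 e at the reactant end of the path with O3 with a charge of -0.46 e at the transition state. At the carbon end, it connects C4 with a charge of -0.04 e at the reactant end of the path with C4 with a charge of -0.16 e at the transition state.

And how do the two main bonds stand against each other? Along the path O3-C4 changes before C10-C11. At the transition state, C10-C11 is less advanced than O3-C4. The path runs in one stage. C10-C11 has made 36% of its change in bond order at the transition state, and O3-C4 has made 74% of its change in bond order. These bond orders thus change less symmetrically than the forecaster assumed. The two forming and breaking bonds have made 55% of their change in bond order on average. The blind forecast that the transition state would be central holds: the transition state is central.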